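Which bonds have to be made and which broken in `C[N+:3](=[CH2:9])[N-:4]C(=O)c1ccccc1.FC(F)(F)[C:7]#[CH:8]>>C[N:3]1[CH2:9][CH:8]=[C:7](C(F)(F)F)[N:4]1C(=O)c1ccccc1`, and what stands at each reacting atom?

As drawn, from left to right, this step is a 1,3-dipolar cycloaddition of an azomethine imine to an alkyne.

Two bonds have to be made: C9-C8 and N4-C7. No pair of atoms comes apart; C9-N3 drops to a single bond, and C8-C7 drops from a triple to a double bond.

The azomethine imine is built on a chain of three atoms, C9, N3 and N4. C9 is a methylene end with two hydrogens. N3 carries a methyl group and the formal positive charge. N4 carries the formal negative charge and a benzoyl group, a carbonyl carbon bonded to a phenyl ring. In the alkyne, C8 is the terminal carbon with one hydrogen, and C7 carries a trifluoromethyl group.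

The new C9-C8 bond joins the methylene end to the hydrogen-bearing carbon of the alkyne. The new N4-C7 bond joins the nitrogen with the benzoyl group to the carbon with the trifluoromethyl group.

The product is a neutral molecule built on a five-membered ring of two nitrogen atoms and three carbon atoms. The ring runs from N3 through C9, C8, C7 and N4 back to N3. In the product, N3 is bonded to the methyl carbon, C9 and N4, while N4 is bonded to N3, C7 and the carbonyl carbon.

The energies are electronic, in the gas phase; both levels are run on one set of geometries, from B3LYP-D3(BJ)/def2-SVP; a reaction energy is the difference between the separate, relaxed molecules of the two sides.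

The reaction energy of this step is -58.2 kcal/mol at M06-2X/def2-TZVP, -61.1 kcal/mol at ωB97M-V/def2-TZVP; that is a shift of -2.9 kcal/mol.

Among the 137 steps counted for this class, the shift has its median at -3.2 kcal/mol; -4.0 kcal/mol to -2.5 kcal/mol holds eight of ten; this step is among those counted and lies inside that span.

As to a further step of the class, its reaction energy at M06-2X/def2-TZVP less 3.2 kcal/mol stands for the one at ωB97M-V/def2-TZVP, give or take 0.8 kcal/mol (how far that span reaches from its median); such a margin covers the move from one level to the other and says nothing of the error left at the second.

On this step: -58.2 kcal/mol less 3.2 kcal/mol gives -61.4 kcal/mol; the value computed at ωB97M-V/def2-TZVP is -61.1 kcal/mol, 0.3 kcal/mol away, inside the margin.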